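`O=[C:3]=[CH:4]F.COC(=O)[CH:2]=[O:5]>>COC(=O)[C@@H:2]1[C@@H:4](F)[C:3](=O)[O:5]1`

`O=[C:3]=[CH:4]Cl.COC(=O)[CH:2]=[O:5]>>COC(=O)[C@@H:2]1[C@@H:4](Cl)[C:3](=O)[O:5]1`

The two reactions drawn here belong to one class: read from left to right, each is a [2+2] cycloaddition of a ketene with a carbonyl compound to a beta-lactone.

One atom separates the two drawings: the halogen on C4 is fluorine in the fluoro member and chlorine in the chloro member. The rest of the two drawings is identical. Each member starts from a ketene and a small aldehyde. In the ketene, C3 is the central carbon, double-bonded to its own oxygen and to C4, and C4 carries the halogen and one hydrogen. In the aldehyde, C2 is the carbonyl carbon, O5 is its oxygen, and C2 also carries a methyl ester group. Two bonds form in both members. C4-C2 joins the outer ketene carbon to the aldehyde carbon, and C3-O5 joins the central ketene carbon to the aldehyde oxygen. Nothing breaks outright: C4-C3 drops to a single bond and C2-O5 drops to a single bond. The halogen therefore sits directly on a reacting atom, C4, which gains the new bond to C2. Each product is a four-membered ring, a beta-lactone. Its ring runs C2, C4, C3, O5 and back to C2, with the carbonyl oxygen on C3, the halogen on C4 and the ester group on C2.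

The energies at both levels rest on the geometries optimised at B3LYP-D3(BJ)/def2-SVP; every barrier below is an electronic energy in the gas phase; two barriers that lie 1.0 kcal/mol or less apart count as too close to call; a barrier means, for both members, the height above the separated molecules.

At M06-2X/def2-TZVP, the fluoro member has a barrier of 12.0 kcal/mol and the chloro member one of 17.7 kcal/mol, a gap of 5.7 kcal/mol with the fluoro member as the lower.

For the fluoro member the barrier at ωB97M-V/def2-TZVP is 10.9 kcal/mol, for the chloro member it is 16.7 kcal/mol, a gap of 5.8 kcal/mol with the fluoro member as the lower.

Set against M06-2X/def2-TZVP, ωB97M-V/def2-TZVP moves the fluoro member's barrier by -1.1 kcal/mol and the chloro member's by -1.0 kcal/mol; the gap between the two, counted as the chloro member's barrier less the fluoro member's, changes from +5.7 kcal/mol to +5.8 kcal/mol, by 0.1 kcal/mol.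

Taking the counted pairs of the class together, 461 pairs of 357 reactions, by size, the median move is 1.0 kcal/mol for a barrier and 0.2 kcal/mol for a gap, and eight gaps of ten move by 0.6 kcal/mol or less; of the 335 pairs whose gap is called at M06-2X/def2-TZVP, the order is kept at ωB97M-V/def2-TZVP by 322, turned round by none and too close to call for 13; the count holds this pair too.

If a further pair of this class is in question, the estimate of the gap at ωB97M-V/def2-TZVP is the gap at M06-2X/def2-TZVP, to within 0.6 kcal/mol in eight cases of ten; a barrier by itself moves by 1.0 kcal/mol in the median, at least twice as far as a gap (0.2 kcal/mol); what is counted is how the change of level carries through a pair, not the error of either level.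

This pair's own move of the gap, 0.1 kcal/mol, lies within the 0.6 kcal/mol of eight in ten; and the order stands: the lower barrier is the fluoro member's at M06-2X/def2-TZVP and at ωB97M-V/def2-TZVP.

How often such an estimate holds was counted on some computed cases of the class; for further cases it may hold less often.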